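`C[c:2]1[n:6][n:3][n:5](C(F)F)[n:1]1`

A: A methyl group sits on C2 and a difluoromethyl group on N5. N1 stands between these two atoms. The ring has five atoms.

B: And the other two ring atoms?

A: They are N6 and N3, joined to each other, with N6 on C2 and N3 on N5. The step as drawn is `C[c:2]1[n:6][n:3][n:5](C(F)F)[n:1]1>>C[C:2]#[N+:1][N-:5]C(F)F.[N:6]#[N:3]`.

B: What do we call it?

A: As drawn, from left to right, this step is a loss of dinitrogen from a 2,5-disubstituted tetrazole to a nitrile imine.

B: Which bonds change?

A: C2-N6 and N5-N3 break, so N3 and N6 leave as a separate molecule. The drawing has triple bonds at C2-N1 and N3-N6.

B: What would one expect from the structures alone for the products?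

A: The forecaster reasoned that the aromatic ring and the high-energy dipole would cost energy. It expected the strong triple bond of dinitrogen to pay some of that back. The forecaster judged that the methyl group on C2 should give the dipole scant conjugation. It expected the difluoromethyl group on N5 to stabilize the negative charge there only somewhat. The products should then lie above the reactant in electronic energy.

B: And the barrier?

A: The forecaster reasoned that both ring bonds would have to break before the triple bond was complete. It expected no relief from the substituents, with no aryl group to delocalize the developing dipole.

B: Now, how high is the saddle point?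

A: Before any energy, energies are given in electronic energy at ωB97M-V/def2-TZVP//B3LYP-D3(BJ)/def2-SVP in the gas phase, unless something else is named, and a barrier is counted from the reactant at its lowest located minimum. The calculation finds a barrier in electronic energy above the reactant at its lowest located minimum at ωB97M-V/def2-TZVP//B3LYP-D3(BJ)/def2-SVP in the gas phase that comes to 41.4 kcal/mol. The blind forecast of 42.0 kcal/mol for the barrier in electronic energy above the reactant at its lowest located minimum at ωB97M-V/def2-TZVP//B3LYP-D3(BJ)/def2-SVP in the gas phase was 0.6 kcal/mol too high, which counts as a hit.

B: Same structures, other levels?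

A: Keeping the structures of the saddle point and of the minima on both sides as B3LYP-D3(BJ)/def2-SVP gave them, the barrier in electronic energy above the reactant at its lowest located minimum in the gas phase is 35.9 kcal/mol at B3LYP-D3(BJ)/def2-SVP, 35.0 kcal/mol at B3LYP-D3(BJ)/6-31G(d), 40.9 kcal/mol at ωB97X-D/6-311+G(d,p), 42.2 kcal/mol at ωB97X-D/def2-TZVP and 41.4 kcal/mol at ωB97M-V/def2-TZVP.

B: And against the level of the geometry?

A: Going from B3LYP-D3(BJ)/def2-SVP to B3LYP-D3(BJ)/6-31G(d)//B3LYP-D3(BJ)/def2-SVP, in electronic energy in the gas phase, moves the barrier, counted from the reactant at its lowest located minimum, by 0.9 kcal/mol, which counts as about the same.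

B: And the other functional?

A: Here, going from B3LYP-D3(BJ)/def2-SVP to ωB97X-D/6-311+G(d,p)//B3LYP-D3(BJ)/def2-SVP, in electronic energy in the gas phase, raises the barrier, counted from the reactant at its lowest located minimum, by 5.0 kcal/mol. Also, going from B3LYP-D3(BJ)/def2-SVP to ωB97X-D/def2-TZVP//B3LYP-D3(BJ)/def2-SVP, in electronic energy in the gas phase, raises the barrier, counted from the reactant at its lowest located minimum, by 6.4 kcal/mol.

B: Where does the step lead?

A: The step ends with a reaction energy in electronic energy between the minima at the two ends of the path at ωB97M-V/def2-TZVP//B3LYP-D3(BJ)/def2-SVP in the gas phase that comes to 12.1 kcal/mol. There is also a reaction energy in electronic energy between the minima at the two ends of the path at B3LYP-D3(BJ)/def2-SVP in the gas phase that comes to 12.8 kcal/mol. The products, once apart, carry a reaction energy in electronic energy between the separate, relaxed molecules of the two sides at ωB97M-V/def2-TZVP//B3LYP-D3(BJ)/def2-SVP in the gas phase that comes to 14.1 kcal/mol. On where the step ends, the blind forecast of 13.0 kcal/mol for the reaction energy in electronic energy between the separate, relaxed molecules of the two sides at ωB97M-V/def2-TZVP//B3LYP-D3(BJ)/def2-SVP in the gas phase was 1.1 kcal/mol too low, which counts as a hit.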